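`Fc1cc(F)cc(/[CH:3]=[S+:1]/[O-:9])c1.CS[CH:2]=[CH2:8]>>CS[C@@H:2]1[C@@H:3](c2cc(F)cc(F)c2)[S:1][O:9][CH2:8]1`

`Fc1c(F)c(F)c(/[CH:3]=[S+:1]/[O-:9])c(F)c1F.CS[CH:2]=[CH2:8]>>CS[C@H:2]1[C@H:3](c2c(F)c(F)c(F)c(F)c2F)[S:1][O:9][CH2:8]1`

The two reactions drawn here belong to one class: read from left to right, each is a 1,3-dipolar cycloaddition of a sulfine (a thiocarbonyl oxide) to an alkene.

What stays the same in both reactions is the reacting framework and the alkene partner. Each sulfine contains the three-atom chain C3, S1, O9. C3 carries one hydrogen and an aryl group and is drawn doubly bonded to S1, which bears a formal positive charge; S1 is joined to O9, which bears a formal negative charge. The alkene has two carbons: C2 carries the methylthio group and one hydrogen, and C8 is a methylene end.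

Two bonds form in both the 3,5-difluorophenyl member and the pentafluorophenyl member: C3-C2 and O9-C8. Neither drawing shows a bond breaking outright. C3-S1 drops to a single bond, and C2-C8 drops to a single bond.

The one group that is changed is the aryl group. In the 3,5-difluorophenyl member, its ring has fluorine at both meta positions and hydrogen at both ortho positions and the para position. In the pentafluorophenyl member, all five of those positions bear fluorine. This group is bonded directly to C3, one of the two carbons of the new C3-C2 bond.

Each product is a saturated ring of five atoms, running C2, C3, S1, O9, C8, with sulfur and oxygen adjacent. The methylthio group stands on C2 and the aryl group on C3.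

The numbers compared are electronic energies in the gas phase; both members' barriers are counted from the separated molecules; two barriers that lie 1.0 kcal/mol or less apart count as too close to call; both levels use one set of geometries, optimised at B3LYP-D3(BJ)/def2-SVP. Each member's transition state is the exo one; the endo paths are not compared here.

The 3,5-difluorophenyl member's barrier stands at 9.0 kcal/mol and the pentafluorophenyl member's at 11.0 kcal/mol at B3LYP-D3(BJ)/def2-SVP; the gap is 2.0 kcal/mol, and the lower barrier is the 3,5-difluorophenyl member's.

At ωB97M-V/def2-TZVP one finds a barrier of 21.3 kcal/mol for the 3,5-difluorophenyl member and of 22.6 kcal/mol for the pentafluorophenyl member; the 3,5-difluorophenyl member's is the lower by 1.3 kcal/mol.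

The change from B3LYP-D3(BJ)/def2-SVP to ωB97M-V/def2-TZVP moves the 3,5-difluorophenyl member's barrier by +12.3 kcal/mol and the pentafluorophenyl member's by +11.6 kcal/mol; the gap, the pentafluorophenyl member's barrier less the 3,5-difluorophenyl member's, goes from +2.0 kcal/mol to +1.3 kcal/mol: a move of 0.7 kcal/mol.

Across 436 counted pairs of 356 reactions in this class, a gap moves by 0.7 kcal/mol in the median where a barrier moves by 11.6 kcal/mol (sizes alone), and by 1.1 kcal/mol or less in eight pairs of ten; of the 297 pairs whose gap is called at B3LYP-D3(BJ)/def2-SVP, the order at ωB97M-V/def2-TZVP is the same in 249, the reverse in none and too close to call in 48; the count takes in this pair too.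

With a further pair of the class in view, carry the gap over from B3LYP-D3(BJ)/def2-SVP to ωB97M-V/def2-TZVP unchanged and allow 1.1 kcal/mol, which covers eight cases of ten; a single barrier is another matter: its median move, 11.6 kcal/mol, is at least twice the gap's, 0.7 kcal/mol; the 1.1 kcal/mol comes from the spread of the gaps' moves and says nothing of the error of either level.

Here the gap moves by 0.7 kcal/mol, which is within the allowance of 1.1 kcal/mol; the order of the two holds, with the 3,5-difluorophenyl member the lower at B3LYP-D3(BJ)/def2-SVP as at ωB97M-V/def2-TZVP.

How often such an estimate holds was counted on some computed cases of the class; for further cases it may hold less often.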